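`[cH:4]1cc(cc[c:3]1[NH:2][C:6](=[O:1])[CH2:5]Cl)-c1c2c(ccn1)cc(c(OC)c2)OC`

A chloromethyl group sits on the carbonyl carbon C6, while the nitrogen N2 carries the hydrogen H2 and a benzene ring through C3. At the position opposite N2, that ring bears a dimethoxyisoquinoline.

`[cH:4]1cc(cc[c:3]1[NH:2][C:6](=[O:1])[CH2:5]Cl)-c1c2c(ccn1)cc(c(OC)c2)OC`

The moving part is C6-N2, the bond joining the chloroacetyl group to the aniline nitrogen. What happens here is a turn about the carbon-nitrogen bond in an N-aryl amide. C3 and H2 trade places: C3 is on the side of O1 at the outset, H2 at the finish.

The forecaster took C6-N2 for an amide bond stiffened by donation from the nitrogen lone pair into the carbonyl, and judged the start the usual secondary anilide form, with the ring almost in the amide plane. A weak contact from H2 to chlorine and a helpful arrangement of the carbon-chlorine and carbonyl dipoles were thought to add a little stability there. A quarter turn about the axis, the forecaster reasoned, would break the donation and let N2 pyramidalise at the saddle point. The aryl group already competed for the lone pair, which pointed to a lower barrier than in an alkyl amide, while the electron-withdrawing chloromethyl group made the carbonyl hungrier for donation and pushed the barrier back up; the extended aromatic substituent was judged to have little further effect. At the finish the aryl group was pictured beside C5 and its chlorine, forced out of the amide plane at a cost in conjugation, with the contact to chlorine gone and no real gain from H2 lying near O1. The end was therefore placed clearly above the start, and the axis at the saddle point was pictured stretching toward a single bond.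

A neural network potential named OrbMol v2 yielded both geometries and energies. The geometry along the path reads as follows. C6-N2 goes from 1.35 Å through 1.44 Å at the top to 1.37 Å. At the top the dihedral angle O1-C6-N2-H2 comes to 68°; it is about 180° at the outset and about 5° at the finish. The torsion angle O1-C6-N2-C3 runs from about 0° through -66° at the top to about 175°. At the top both groups on N2 lean toward O1, one on each face of the carbonyl plane. The sum of the three bond angles at N2 reads about 345° at the top, against 360° at the outset and 359° at the finish. C6-O1 moves from 1.21 Å through 1.20 Å at the top to 1.21 Å. The departure from flat about C3-N2 is about 5° at the outset, about 25° at the top and about 70° at the finish. A turn about C3-N2 comes with the motion, and a turn about C6-C5 comes with the motion. The potential was fitted to ωB97M-V/def2-TZVPD. The energies stand on that footing. The zero is the starting minimum, with gas-phase electronic energy. The path requires a climb of 19.3 kcal/mol to the saddle point. One starting conformer underlies the barrier. The end lies 6.0 kcal/mol above the start. Just one of the two ways over the top was followed. The finish faces a return barrier of 13.3 kcal/mol. The forecast of 17.0 kcal/mol for the barrier lay 2.3 kcal/mol too low. The guess of 4.0 kcal/mol for end minus start lay 2.0 kcal/mol too low. The guess of 1.44 Å for the axis at the transition state met the computed value.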